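A: The problem as set. Take `C[C:7](C)([OH:3])[C@@H:6](N)[OH:4]>>C[C:7](C)([OH:4])[C@H:6](N)[OH:3]`, in which the two hydroxyl groups on neighbouring carbons trade places. The level is B3LYP-D3/TZVP in the gas phase and the energies are given in electronic energy, unless something else is named; a barrier is counted from the reactant as the data set optimised it on its own. Bond orders and charges are ours, at B3LYP-D3(BJ)/def2-SVP on the geometries of the RGD1 data set; the energies are that set's own, at B3LYP-D3/TZVP; the set assigned the saddle point to this reaction with a trained classifier, and it reports no path followed from it at a DFT level. Wanted are the barrier and the lengths of the four changing carbon-oxygen bonds at the transition state.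

B: Read the structures for me.

A: In the reactant O3 sits on C7, the carbon with two methyl groups, and O4 sits on C6, the carbon with the amino group and a hydrogen. In the product the oxygens are swapped. C7-O4 forms and C6-O3 forms, while C7-O3 breaks and C6-O4 breaks. C6, C7, O3 and O4 make a ring of four atoms at the saddle point.

B: Apart from the labels, what separates the two sides?

A: Only the configuration at the stereocentre, which is drawn inverted. Reactant and product are mirror images of each other.

B: What does that mean for the energies?

A: The calculation gives a reaction energy of 0.0 kcal/mol in electronic energy at B3LYP-D3/TZVP in the gas phase (between the molecules of the two sides, each as the data set optimised it on its own).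

B: Then the height of the saddle point is the real question. What would one say from the structures alone?

A: A forecaster who saw only the structures pictured both oxygens bridging the two carbons at once. The forecaster reasoned that such a four-centred exchange of two sigma bonds is disfavoured orbitally, so the barrier should be very high. It also thought that the methyl groups and the amino group would stabilise the positive charge building on the two carbons, which should bring the estimate down somewhat.

B: And the computed climb?

A: The calculation gives a barrier of 72.3 kcal/mol in electronic energy at B3LYP-D3/TZVP in the gas phase (above the reactant as the data set optimised it on its own). On the barrier: the blind forecast of 58.0 kcal/mol for the barrier in electronic energy at B3LYP-D3/TZVP in the gas phase (above the reactant as the data set optimised it on its own) was 14.3 kcal/mol too low.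

B: The way back?

A: For the reverse reaction the calculation gives a reverse barrier of 72.3 kcal/mol in electronic energy at B3LYP-D3/TZVP in the gas phase (above the product as the data set optimised it on its own).

B: Now the geometry. How long should the forming bonds be?

A: The forecaster expected each partly formed carbon-oxygen bond to be stretched well beyond a normal single bond. It reasoned that the amino-bearing carbon is the more stabilised centre, so its new bond should be marginally the tighter of the two.

B: What does the saddle point show?

A: It shows C7-O4 at 1.99 Å and C6-O3 at 2.10 Å and C7-O3 at 1.99 Å and C6-O4 at 2.10 Å at the transition state. On the bond to the dimethyl carbon: the forecast of 2.00 Å for C7-O4 was 0.01 Å too long, which counts as a hit. On the bond to the amino carbon: the forecast of 1.97 Å for C6-O3 was 0.13 Å too short, which counts as a hit. But the guess that C6-O3 would be the tighter of the two new bonds did not hold, as it is the longer.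

B: So each oxygen has the same pair of distances. Do the bond orders show that too?

A: A word on definitions: the charges are IAO charges and the bond orders are of Wiberg's kind, in the IAO basis, at B3LYP-D3(BJ)/def2-SVP on the data set's geometries. At C7 the calculation gives C7-O4 with a bond order of 0.36 at the transition state and C7-O3 with a bond order of 0.36. At C6 it gives C6-O3 with a bond order of 0.25 and C6-O4 with a bond order of 0.25.

B: And the comparison between the two carbons?

A: For the forming pair, the bond order of C6-O3 at the transition state, 0.25, is smaller than that of C7-O4, 0.36.

B: Is breaking or forming further along at each carbon?

A: At C7: at the transition state, C7-O4 is less advanced than C7-O3. At C6: at the transition state, C6-O3 is less advanced than C6-O4.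

B: Where does the charge sit in the four-membered ring?

A: The oxygens carry a charge of -0.74 e on O3 at the transition state and a charge of -0.74 e on O4. The carbons carry a charge of 0.27 e on C7 and a charge of 0.19 e on C6.

B: And the position of the saddle point overall?

A: Over all four bonds, on average the four forming and breaking bonds stand at 50% of their change in bond order, and the saddle point is central.

In short: a barrier of 72.3 kcal/mol in electronic energy at B3LYP-D3/TZVP in the gas phase (above the reactant as the data set optimised it on its own); C7-O4 at 1.99 Å and C6-O3 at 2.10 Å and C7-O3 at 1.99 Å and C6-O4 at 2.10 Å at the transition state.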